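What becomes of the ring in `C[C@@:7]1(c2ccoc2)[CH2:4][O:3][C:2]1=O>>C[C:7](c1ccoc1)=[C:2]=O.[CH2:4]=[O:3]`, and how high is the barrier?

Let us begin with the left-hand structure and look at what sits on each ring atom. The ring has four members: C7, C4, O3 and C2. C7 is a quaternary carbon: it carries a methyl group and a furan ring, and its other two bonds are the ring bonds to C4 and C2. The furan ring is joined through a carbon that is not next to its oxygen. C4 is a methylene carbon, with two hydrogens and its ring bonds to C7 and O3. O3 is the ring oxygen, bonded to C4 and C2. C2 is the carbonyl carbon of the lactone, and its doubly bonded oxygen stands outside the ring.

Now walk round the ring and name its four bonds: C7-C4, C4-O3, O3-C2 and C2-C7. Then look at the right-hand side of the arrow. C7 and C2 stand in one molecule, a ketene, with C2 doubly bonded to C7 and to the carbonyl oxygen. C4 and O3 stand in the other molecule, formaldehyde. So the ring is cut across at two bonds that share no atom: C7-C4 breaks and O3-C2 breaks. Each of the other two ring bonds stays: C7-C2 rises to a double bond and C4-O3 rises to a double bond. One molecule gives two, and nothing arrives from outside. The stereocentre at C7 is lost as well: four different groups surround it in the lactone, and in the ketene it has three neighbours.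

That settles what happens, and the height of the barrier is a matter for the calculation.

Energies are electronic, at B3LYP-D3(BJ)/def2-SVP; the barrier is counted from the minimum at the reactant end of the path; each number in a solvent rests on single points at the gas-phase geometries and is set against the gas phase; 0.5 kcal/mol or less counts as about the same.

For this cleavage of the ring, the calculation finds a barrier of 57.5 kcal/mol in the gas phase.

The two fragments are the ketene, which holds C7 and C2, and formaldehyde, which holds C4 and O3.

In the conductor-like model acetonitrile raises the barrier by 1.2 kcal/mol and toluene raises it by 0.7 kcal/mol.

The methyl group and the furan ring stay on C7 in both drawn structures.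

In SMD acetonitrile raises the barrier by 1.7 kcal/mol and toluene raises it by 1.1 kcal/mol.

Which of the two continuum models is used, the conductor-like one or SMD, moves the barrier by no more than 0.5 kcal/mol for either solvent.

Charges are IAO charges.

The labelled atoms are the carbonyl carbon C2, the ring oxygen O3, the methylene carbon C4 and the ring carbon C7 that bears the methyl group and the furan ring; at them C7-C4 and O3-C2 break, while C7-C2 and C4-O3 rise to double bonds.

Signs aside, the labelled atoms bear about as much charge at the transition state as at the reactant end of the path.

Take 100 steps computed alike whose labelled atoms bear about as much charge, signs aside, at the transition state: acetonitrile in the conductor-like model lowers the barrier in 48 of them, leaves it about the same in 35 and raises it in 17; this step is among the 17 with the higher barrier; in SMD acetonitrile raises this step's barrier.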